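`CCO[C:7]1=[CH:8][C@@H:3](c2ccccc2)[S:4](=O)(=O)[CH2:1]1>>CCO[C:7](/[CH:8]=[CH:3]/c1ccccc1)=[CH2:1].O=[S:4]=O`

`CO[C:7]1=[CH:8][C@H:3](c2ccccc2)[S:4](=O)(=O)[CH2:1]1>>CO[C:7](/[CH:8]=[CH:3]/c1ccccc1)=[CH2:1].O=[S:4]=O`

The two reactions drawn here belong to one class: read from left to right, each is a cheletropic loss of sulfur dioxide from a 3-sulfolene to a diene.

The ethoxy member and the methoxy member share one ring of five atoms: four carbons and one sulfur. The sulfur carries two oxygens, and the ring holds one carbon-carbon double bond. Going round the ring in either member, C1 is a methylene carbon lying between S4 and C7. C7 and C8 are the two ends of the ring double bond, and C8 bears one hydrogen. C3 bears one hydrogen and a phenyl group, and it closes the ring back to S4.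

Two bonds break, C3-S4 and C1-S4, and these are the two bonds that hold the sulfur in the ring. C3-C8 rises to a double bond. C7-C1 rises to a double bond. C8-C7 drops to a single bond.

The one group that differs sits on C7: an ethoxy group in the ethoxy member, a methoxy group in the methoxy member. C7 has no bond to S4. It is bonded directly to C1, an atom that has a breaking bond, and its oxygen substituent stands one atom away from that carbon.

Each reaction gives two products: sulfur dioxide, the same molecule from both, and an open-chain diene with C1 as its methylene end, the alkoxy group on C7 and the phenyl group on C3.

Which barrier is the lower is said only for gaps over 1.0 kcal/mol; every barrier below is an electronic energy in the gas phase; the energies at both levels rest on the geometries optimised at B3LYP-D3(BJ)/def2-SVP; both members' barriers are counted from the reactant at its lowest located minimum. The ethoxy member's barrier stands at 15.3 kcal/mol and the methoxy member's at 17.0 kcal/mol at B3LYP-D3(BJ)/def2-SVP; the ethoxy member's is the lower by 1.7 kcal/mol. At ωB97M-V/def2-TZVP, the ethoxy member has a barrier of 29.5 kcal/mol and the methoxy member one of 29.9 kcal/mol; the gap, 0.4 kcal/mol, is too close to call. Going from B3LYP-D3(BJ)/def2-SVP to ωB97M-V/def2-TZVP, the barrier of the ethoxy member moves by +14.2 kcal/mol, that of the methoxy member by +12.9 kcal/mol: the gap (the methoxy member's barrier less the ethoxy member's) goes from +1.7 kcal/mol to +0.4 kcal/mol and so moves by 1.3 kcal/mol. For the 397 pairs counted in this class, which 293 reactions make up, a gap moves by 0.6 kcal/mol in the median where a barrier moves by 13.9 kcal/mol (sizes alone), and by 1.1 kcal/mol or less in eight pairs of ten; of the 225 pairs whose gap is called at B3LYP-D3(BJ)/def2-SVP, the order is kept at ωB97M-V/def2-TZVP by 188, turned round by none and too close to call for 37; this pair is among those counted. Should a further pair of this class come up, the gap at B3LYP-D3(BJ)/def2-SVP stands for the gap at ωB97M-V/def2-TZVP, give or take 1.1 kcal/mol in eight cases of ten; the barriers themselves move at least twice as far: 13.9 kcal/mol in the median against 0.6 kcal/mol; these numbers are on the change of level alone, not on how true either level is. This pair's own move of the gap, 1.3 kcal/mol, lies beyond the 1.1 kcal/mol of eight in ten; the order of the two is called at B3LYP-D3(BJ)/def2-SVP and too close to call at ωB97M-V/def2-TZVP.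

How often such an estimate holds was counted on some computed cases of the class; for further cases it may hold less often.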